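Look at what sits on the ring. The two starting materials are `C[Si](C)(C)C[C@H:8]1[CH:1]=[CH:2][CH2:4][S@:5](=O)[O:7]1` and `O=[N+]([O-])c1cccc([C@H:8]2[CH:1]=[CH:2][CH2:4][S@:5](=O)[O:7]2)c1`, each a six-membered ring in which S5 is bonded to O7 and C1 is double-bonded to C2. C4 is a plain methylene carbon joined to S5. C8 is the carbon that carries the group we vary: (trimethylsilyl)methyl in one member, 3-nitrophenyl in the other. The rest of the ring is identical in the pair.

The reaction as drawn for the silicon compound is `C[Si](C)(C)C[C@H:8]1[CH:1]=[CH:2][CH2:4][S@:5](=O)[O:7]1>>C[Si](C)(C)C/[CH:8]=[CH:1]/[CH:2]=[CH2:4].O=[S:5]=[O:7]`, and the 3-nitrophenyl compound does the same thing: sulfur dioxide leaves and a diene stays behind. C4-S5 and C8-O7 break, C4-C2, C1-C8 and S5-O7 rise to a double bond, and C2-C1 drops to a single bond. The varied group therefore sits directly on a reacting atom, the carbon end of C8-O7.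

The forecaster pictured a polar ring opening that would leave C8 partly positive. It reasoned that a group able to donate to C8 would bring the barrier down, and that a withdrawing group would raise it. The forecaster thought the carbon-silicon bond one atom away from C8 would stabilise that centre strongly. The forecaster expected the meta nitro group to make the aryl ring resist that charge. The forecaster concluded that the (trimethylsilyl)methyl member would have the lower barrier and guessed at the size of the gap.

The level is ωB97M-V/def2-TZVP//B3LYP-D3(BJ)/def2-SVP in the gas phase and the energies are given in electronic energy, unless something else is named; a barrier is counted from the reactant at its lowest located minimum. The blind forecast that the (trimethylsilyl)methyl member would have the lower barrier holds: the barrier in electronic energy above the reactant at its lowest located minimum at ωB97M-V/def2-TZVP//B3LYP-D3(BJ)/def2-SVP in the gas phase for the (trimethylsilyl)methyl member, 19.8 kcal/mol, is lower than that for the 3-nitrophenyl member, 21.7 kcal/mol. As to the size, the blind forecast of 3.0 kcal/mol for the gap by which the (trimethylsilyl)methyl member would lie below the other, both barriers taken in electronic energy above the reactant at its lowest located minimum at ωB97M-V/def2-TZVP//B3LYP-D3(BJ)/def2-SVP in the gas phase, came out 1.1 kcal/mol too large, which counts as a hit. From one member to the other, the barrier in electronic energy above the reactant at its lowest located minimum at ωB97M-V/def2-TZVP//B3LYP-D3(BJ)/def2-SVP in the gas phase of the (trimethylsilyl)methyl member lies 1.9 kcal/mol below that of the 3-nitrophenyl member.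

Now the two transition states. By bond order is meant the Wiberg bond order in the IAO basis, by charge the IAO charge, at B3LYP-D3(BJ)/def2-SVP. The transition state is central in both members. The bond to ask about is the one that carries the change, C8-O7. At its carbon end, the charge on C8 at the transition state of the 3-nitrophenyl member, 0.02 e, is more negative than that at the transition state of the (trimethylsilyl)methyl member, 0.05 e. At its oxygen end, the charge on O7 at the transition state of the (trimethylsilyl)methyl member, -0.71 e, is more negative than that at the transition state of the 3-nitrophenyl member, -0.68 e. Turning to C4, S5 and the progress of the bonds that break, the two members are about the same in the mean share of their change in bond order that the two breaking bonds have made, the charge on C4, the charge on S5 and the synchronicity, all at the transition state.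

As for where the step ends, the reaction energy in electronic energy between the separate, relaxed molecules of the two sides at ωB97M-V/def2-TZVP//B3LYP-D3(BJ)/def2-SVP in the gas phase for the (trimethylsilyl)methyl member, 8.3 kcal/mol, is higher than that for the 3-nitrophenyl member, 6.1 kcal/mol. Finally, for the method that built the geometries, the barrier in electronic energy above the reactant at its lowest located minimum at B3LYP-D3(BJ)/def2-SVP in the gas phase for the 3-nitrophenyl member, 15.9 kcal/mol, is higher than that for the (trimethylsilyl)methyl member, 13.9 kcal/mol.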